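Phenyl member: `c1ccc([C:1]#[N+:6][CH2-:9])cc1.CC[C:7]#[CH:4]>>CC[C:7]1=[CH:4][CH2:9][N:6]=[C:1]1c1ccccc1`. Ethyl member: `CC[C:1]#[N+:6][CH2-:9].CC[C:7]#[CH:4]>>CC[C:1]1=[N:6][CH2:9][CH:4]=[C:7]1CC`. The two reactions shown share their class: either one, taken from left to right as drawn, is a 1,3-dipolar cycloaddition of a nitrile ylide to an alkyne.

Same in both reactions: the alkyne on the left-hand side, with an ethyl group on C7 and a hydrogen on C4, and the core of the nitrile ylide beside it, made up of the nitrile carbon C1, its nitrogen N6 and the methylene end C9 on N6. N6 carries the formal positive charge, C9 the formal negative one. Each right-hand side is one neutral molecule, a five-membered ring holding one nitrogen. Two new bonds close that ring in both reactions: C1-C7 and C4-C9. Nothing breaks outright as drawn. C7-C4, a triple bond on the left-hand side, is a double bond on the right-hand side, and the carbon-nitrogen triple bond of the ylide is a double bond there too. The one group that is changed stands on C1: a phenyl group in the phenyl member, an ethyl group in the ethyl member. Note for later: it sits directly on an atom whose bonds change, on both sides, on the ylide carbon at the left and on the ring carbon joined to C7 at the right. The ethyl member's product has ethyl groups on both C1 and C7.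

Reactants and products keep the structures optimised at B3LYP-D3(BJ)/def2-SVP, at whichever level their energy is computed; reaction energies are ranked with their signs, the more negative being the lower, and not ranked at 1.0 kcal/mol or less apart; a reaction energy is, for both members, the difference between the separate, relaxed molecules of the two sides, left-hand side subtracted from right-hand side; the reaction energies compared are electronic ones, for the gas phase. Taken at B3LYP/def2-SVP, the reaction energy is -83.1 kcal/mol in the phenyl member's case and -86.7 kcal/mol in the ethyl member's; the difference comes to 3.6 kcal/mol, and the lower value belongs to the ethyl member. At B3LYP-D3(BJ)/def2-SVP the phenyl member shows a reaction energy of -90.7 kcal/mol, the ethyl member one of -93.3 kcal/mol: a difference of 2.6 kcal/mol, and the ethyl member lies lower. The difference, the ethyl member's reaction energy less the phenyl member's, is itself a reaction energy: that of a formal exchange, the ethyl member's reaction run forwards and the phenyl member's run backwards. As the level changes, the phenyl member's reaction energy shifts by -7.6 kcal/mol, the ethyl member's by -6.6 kcal/mol; with its sign, the difference is -3.6 kcal/mol before and -2.6 kcal/mol after the change, 1.0 kcal/mol apart. From 305 reactions of this class 330 pairs were formed and counted: signs aside, the median is 7.0 kcal/mol for a reaction energy's shift and 0.7 kcal/mol for a difference's change, and 1.4 kcal/mol bounds the change in eight pairs out of ten; for the 218 pairs that can be ranked at B3LYP/def2-SVP, the ranking at B3LYP-D3(BJ)/def2-SVP is the same in 161, reversed in 1 and too close to call in 56; the pairs counted for the class include this pair. If a pair is a new one of this class, no correction is applied: the difference at B3LYP/def2-SVP is taken over at B3LYP-D3(BJ)/def2-SVP, and eight times out of ten that misses by 1.4 kcal/mol or less; the ranking is kept in 161 of 218 ranked pairs; for a single reaction energy the median shift is 7.0 kcal/mol: at least twice a difference's 0.7 kcal/mol; agreement between the two settings is counted; the accuracy of either level is a separate matter. The rule, applied to this pair, misses by 1.0 kcal/mol, within the 1.4 kcal/mol allowed; and the ethyl member keeps the lower reaction energy from B3LYP/def2-SVP to B3LYP-D3(BJ)/def2-SVP.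

How often such an estimate holds was counted on some computed cases of the class; for further cases it may hold less often.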